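The bonds to make in `CC(=O)[N-:8]/[N+:4](C)=[N:3]/C.C[C:9]#[CH:7]>>CC(=O)[N:8]1[N:4](C)[N:3](C)[C:9](C)=[CH:7]1` are N3-C9 and N8-C7. As drawn, from left to right, this step is a 1,3-dipolar cycloaddition of an azimine to an alkyne. Two bonds form here, and nothing in the drawing breaks outright.

Start with the left-hand partner, `C/[N:3]=[N+:4](\C)[N-:8]C(C)=O`. It is an open chain of three nitrogens, N8, N4 and N3, and this partner reacts through the two ends of that chain. N8 is the end that carries the acetyl group and the formal negative charge. N4, in the middle, carries a methyl group and the formal positive charge. N3, at the other end, carries a methyl group as well and is tied to N4 by a double bond, while N4 and N8 are joined by a single bond as drawn.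

The other partner, `[CH:7]#[C:9]C`, is propyne, a small alkyne with its triple bond between C9 and C7. C9 is the inner alkyne carbon and carries the methyl group; C7 is the terminal carbon and carries a hydrogen. The labels fix the pairing: N3, the methyl-bearing end of the chain, goes to the methyl-bearing C9, and N8, the acetyl-bearing end, goes to the hydrogen-bearing C7. In the same step N3-N4 drops to a single bond, and the triple bond C9-C7 becomes a double bond.

The product, `CC(=O)[N:8]1[CH:7]=[C:9](C)[N:3](C)[N:4]1C`, is a five-membered ring of three nitrogens and two carbons with no formal charges. N8 keeps its acetyl group, N3, N4 and C9 keep their methyl groups, and C7 keeps its hydrogen.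

Geometries from B3LYP-D3(BJ)/def2-SVP; on them electronic energies in the gas phase, barriers from the separated molecules. At B3LYP-D3(BJ)/def2-SVP this step's barrier is 8.2 kcal/mol, at ωB97M-V/def2-TZVP 13.8 kcal/mol: a move by +5.6 kcal/mol. In its class, 255 steps computed alike, the same change comes to +6.0 kcal/mol in the median and to between +3.8 kcal/mol and +7.3 kcal/mol in eight of ten: this step lies inside that span. What to allow for on a next step of this class computed alike: 2.2 kcal/mol around the barrier at B3LYP-D3(BJ)/def2-SVP with the class's median added, as in eight of ten or more of these steps. Tried on this step: 14.2 kcal/mol expected, 13.8 kcal/mol found at ωB97M-V/def2-TZVP: off by 0.4 kcal/mol, inside the allowance.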